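Read off the drawing first: `F[C:9](=[CH2:2])[CH:5]=[O:8].C1C[CH:4]=[CH:3]O1>>F[C:9]1=[CH:5][O:8][C@@H:3]2OCC[C@@H:4]2[CH2:2]1`. As drawn, from left to right, this step is a hetero-Diels-Alder reaction of a heterodiene with an alkene.

On the heterodiene `[CH2:2]=[C:9](F)[CH:5]=[O:8]`, a fluorine sits on C9, an inner carbon of the alkene. C9 also carries the aldehyde group: it is joined to C5, and C5 bears one hydrogen and is double-bonded to O8. The other alkene carbon, C2, is a bare methylene end with two hydrogens and no substituent. The four atoms of the heterodiene run C2, C9, C5, O8, with the fluorine on the second of them.

The alkene `[CH:4]1=[CH:3]OCC1` is a five-membered cyclic enol ether, and its double bond C4-C3 lies inside the ring. C3 bears one hydrogen and is bonded directly to the ring oxygen. C4 also bears one hydrogen, and two methylene groups link it back to that oxygen.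

Two bonds form. C2-C4 joins the methylene end of the heterodiene to the ring carbon one removed from the oxygen. O8-C3 joins the carbonyl oxygen to the ring carbon next to the ring oxygen. C4-C3 drops to a single bond, and so do C2-C9 and C5-O8, while C9-C5 rises to a double bond. In the transition state of this step the reacting atoms form a ring of six atoms, and this transition state is endo.

The product `F[C:9]1=[CH:5][O:8][C@@H:3]2OCC[C@@H:4]2[CH2:2]1` has a new six-membered ring holding O8, fused to the old five-membered ring along C4-C3. C3 now bears two oxygens, and the fluorine-bearing C9 now carries the new double bond to C5.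

Gas phase, electronic energies, barriers from the separated molecules; the geometries come from B3LYP-D3(BJ)/def2-SVP. Between B3LYP-D3(BJ)/def2-SVP and B3LYP-D3(BJ)/def2-TZVP this step's barrier moves by +4.7 kcal/mol: from 11.0 kcal/mol to 15.7 kcal/mol. The class's own record, 153 steps computed alike: a median move of +3.8 kcal/mol, eight of ten from +3.0 kcal/mol to +4.5 kcal/mol: this step lies over the upper end of that span. A next step of this class computed alike: its barrier at B3LYP-D3(BJ)/def2-SVP plus the class's median, give or take 0.8 kcal/mol, is what to expect at B3LYP-D3(BJ)/def2-TZVP: it held in eight of ten or more of these steps. For this step the sum did not come within the allowance: 14.8 kcal/mol, 0.9 kcal/mol from its barrier at B3LYP-D3(BJ)/def2-TZVP.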